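`O=[C:7]1[CH:8]=[C:4](C(F)(F)F)[C@@H:6]1C(F)F`

Notes to self on this step, structures first. The reactant is a four-membered ring with one carbonyl group in it. C7 is the carbonyl carbon. C6 is bonded to C7 and carries the difluoromethyl group and one hydrogen. C4 is bonded to C6 and carries the trifluoromethyl group. C8 carries one hydrogen and lies between C7 and C4, joined to C4 by the ring double bond. The two fluorinated groups sit on neighbouring ring carbons.

As drawn, the reaction is `O=[C:7]1[CH:8]=[C:4](C(F)(F)F)[C@@H:6]1C(F)F>>O=[C:7]=[CH:8]/[C:4](C(F)(F)F)=[CH:6]\C(F)F`.

As drawn, from left to right, this step is an electrocyclic ring opening of a cyclobutenone to a vinylketene.

Reading the two sides against each other, one bond breaks: C7-C6. C7-C8 rises to a double bond, which leaves C7 with two double bonds, one to oxygen and one to C8. C4-C6 rises to a double bond, and C8-C4 drops to a single bond. Every bond on that list apart from C7-C6 joins atoms that are still joined on the right.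

The forecaster reasoned that the cleavage of one sigma bond would turn the ring into an extended pi system. It argued that a carbon-carbon sigma bond would have to be largely broken before the new pi overlap could be established, and that this would keep the barrier up. The forecaster expected the trifluoromethyl group on C4 to lower the barrier slightly through its electron withdrawal. It expected a central transition state, with the breaking bond stretched partway and the rotation of the termini partly complete. It also expected a single smooth concerted stage.

Before any numbers, the conventions. What follows is electronic energy at B3LYP-D3(BJ)/def2-SVP in the gas phase wherever nothing else is named, with each barrier counted from the minimum at the reactant end of the path. The charges are IAO charges and the bond orders are of Wiberg's kind, in the IAO basis.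

The bond to watch is C7-C6. At 4% of the stretch of the path in which the bonds change the electronic energy at B3LYP-D3(BJ)/def2-SVP in the gas phase is 9.8 kcal/mol above the minimum at the reactant end of the path, with C7-C6 at 1.66 Å (bond order 0.84).

Where does the transition state lie? The transition state comes at 59% of the stretch of the path in which the bonds change.

Now its position, read from the bonds. The blind forecast that the transition state would be central does not hold: judged by how far the bond changes have come, the transition state is late.

The climb comes out as a barrier of 26.8 kcal/mol in electronic energy above the minimum at the reactant end of the path at B3LYP-D3(BJ)/def2-SVP in the gas phase. Beside it stands a barrier of 29.4 kcal/mol in electronic energy above the minimum at the reactant end of the path at ωB97M-V/def2-TZVP//B3LYP-D3(BJ)/def2-SVP in the gas phase. The blind forecast of 28.0 kcal/mol for the barrier in electronic energy above the minimum at the reactant end of the path at B3LYP-D3(BJ)/def2-SVP in the gas phase lies 1.2 kcal/mol over the calculated value and counts as a hit.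

For the shape of the path, the blind forecast that the path would run in one stage holds: the path runs in one stage.

Back to C7-C6 at the saddle point. At 59% of the stretch of the path in which the bonds change the electronic energy at B3LYP-D3(BJ)/def2-SVP in the gas phase is 26.8 kcal/mol above the minimum at the reactant end of the path, with C7-C6 at 2.18 Å (bond order 0.37). At 59% of that stretch the path is not yet at its end: the energy there lies 31.6 kcal/mol above the minimum at the product end of the path. The calculation gives a reaction energy of -4.8 kcal/mol in electronic energy between the minima at the two ends of the path at B3LYP-D3(BJ)/def2-SVP in the gas phase.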